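Question: which bonds does the step `O=[N+]([O-])c1ccc([C:9]#[N+:2][CH2-:7])cc1.C[N:5]=[CH2:1]>>C[N:5]1[CH2:7][N:2]=[C:9](c2ccc([N+](=O)[O-])cc2)[CH2:1]1` make and break, and how is its reaction energy to be corrected?

At C9 of `[CH2-:7][N+:2]#[C:9]c1ccc([N+](=O)[O-])cc1` sits a benzene ring with a nitro group in the para position; C9 is triply bonded to N2, which carries a positive formal charge, and next to N2 stands C7, a methylene end with a negative formal charge. In `[CH2:1]=[N:5]C` the methylene end C1 is doubly bonded to N5, and N5 bears a methyl group. The step drawn here, read from left to right, is a 1,3-dipolar cycloaddition of a nitrile ylide to an imine.

The ylide supplies the three-atom chain C9, N2, C7, and the imine supplies the two atoms C1 and N5. The right side holds one molecule, `C[N:5]1[CH2:7][N:2]=[C:9](c2ccc([N+](=O)[O-])cc2)[CH2:1]1`, built around a five-membered ring. Two bonds form: C9-C1 joins the ylide carbon bearing the aryl ring to the methylene end of the imine, and C7-N5 joins the ylide's methylene end to the imine nitrogen. C1-N5 drops to a single bond. No bond breaks outright in the drawing; the triple bond between C9 and N2 stands as a double bond on the product side. N2 and C7 carry no formal charge there. C1 ends with single bonds to N5 and C9, and N5 ends with three single bonds, one of them the new link to C7.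

A reaction energy here is the product side's energy less the reactant side's, taken between the separate, relaxed molecules of the two sides; throughout this class two molecules become one; geometries, harmonic frequencies and energies are all computed at B3LYP-D3(BJ)/def2-SVP in the gas phase. In electronic energy the reaction energy is -65.1 kcal/mol, with zero-point energy -59.3 kcal/mol: this step's correction comes to +5.8 kcal/mol. Zero-point energy is what vibrations hold even at absolute zero; where two molecules join, part of their translation and rotation turns into new vibrations, which add to the product side's zero-point energy. Whatever the class, over 22,029 computed steps in which two molecules become one, the largest with 28 non-hydrogen atoms, +4.5 kcal/mol is the median correction, and from +3.4 kcal/mol to +5.6 kcal/mol lie four in five; where no class is known, add 4.5 kcal/mol to the electronic reaction energy and keep a margin of 1.1 kcal/mol. That margin comes from the classes counted, most of them cycloadditions, and holds less often outside them. In this one class 45 steps are counted: median correction +5.9 kcal/mol, four fifths of them between +5.7 kcal/mol and +6.5 kcal/mol; this step lies inside that range. For a further step of the class: add 5.9 kcal/mol to its electronic reaction energy to obtain the one with zero-point energy; margin 0.6 kcal/mol, as far as that range reaches from the median; both margins are on the correction between the two kinds of energy, neither on the level's own error. On this step, by the count of molecules alone, -65.1 kcal/mol plus 4.5 kcal/mol gives -60.6 kcal/mol, 1.3 kcal/mol from the computed -59.3 kcal/mol: outside the count's margin of 1.1 kcal/mol. By the class's rule the estimate is -65.1 kcal/mol plus 5.9 kcal/mol, or -59.2 kcal/mol: a gap of 0.1 kcal/mol to the computed -59.3 kcal/mol, inside that rule's margin of 0.6 kcal/mol; here the class's rule comes nearer.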